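The forecaster pictured, on first seeing `N[C@@H:6]([CH2:5]O)[CH2:2][O:4]O` beside `N[C@@H:6]([CH2:2][CH2:5]O)[O:4]O`, a swap of two groups on neighbouring carbons through one transition state. The drawn structures show the four bonds involved. C2-O4 breaks and C6-O4 forms, which carries the hydroperoxy oxygen from the methylene carbon to the carbon that bears the amino group. C6-C5 breaks and C2-C5 forms, which carries the hydroxymethyl carbon the opposite way. The labelled reaction is `N[C@@H:6]([CH2:5]O)[CH2:2][O:4]O>>N[C@H:6]([O:4]O)[CH2:2][CH2:5]O`, and the reacting atoms form a ring of four atoms at the transition state.

The forecaster reasoned that both migrating groups would have to bridge the C2 and C6 carbons at once. It thought that neither group would bridge with much stabilisation, and it expected the alkyl carbon to be the costlier of the two to move. The forecaster argued that the lone pair of the amino nitrogen could give some help at C6 as the carbon-carbon bond loosens, but it expected this to do little for a barrier governed by the cleavage of a carbon-carbon and a carbon-oxygen bond in the same step. The barrier was therefore expected to be very demanding for a thermal reaction. On the geometry, the forecaster assumed that bridging by oxygen would be the more advanced of the two migrations, so the forming bond to O4 should be shorter than the breaking bond to C5. The forecaster judged that bond making and bond breaking would each stand near the middle of their course and that the reaction energy would be close to zero, so the transition state should be central.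

The geometry of the saddle point comes next. The optimised structure has a single imaginary frequency of 748i cm-1. At the reactant minimum the carbon-carbon bond that is given up appears as C6-C5 measuring 1.54 Å at the reactant end of the path. The saddle point shows C6-C5 measuring 2.21 Å at the transition state. For this distance, the forecast of 2.15 Å for C6-C5 came out 0.06 Å too short, which counts as a hit. The new bond to oxygen ends as C6-O4 measuring 1.43 Å at the product end of the path. In the saddle-point structure the calculation finds C6-O4 measuring 2.47 Å at the transition state. The forecast of 2.05 Å for C6-O4 came out 0.42 Å too short. The guess that bridging by oxygen would be the more advanced, with C6-O4 shorter than C6-C5, did not hold. The two remaining distances of the four-atom ring are C2-C5 measuring 2.06 Å and C2-O4 measuring 2.11 Å.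

How far has each bond come at that point? A convention is needed to answer: charges are IAO charges and bond orders are Wiberg bond orders in the IAO basis, at B3LYP-D3(BJ)/def2-SVP. For the two breaking bonds, C6-C5 has covered 72% of the way to its product bond order at the transition state, and C2-O4 has covered 76% of the way to its product bond order. For the two forming bonds, C2-C5 has covered 41% of the way to its product bond order, and C6-O4 has covered 8% of the way to its product bond order. Bond breaking has thus gone further, and bond making less far, than the mid-course that the forecaster expected for each. The oxygen carries -0.22 e on O4 at the reactant end of the path and -0.52 e on O4 at the transition state. As for the sequence, along the path C6-O4 lags behind C2-O4, and along the path the bonds change in one stage. The spread among the four bonds is expressed by a synchronicity of 0.66 at the transition state. On average the four forming and breaking bonds stand at 49% of their change in bond order at the transition state. Concerning the place of the saddle point on the path, the blind forecast that the transition state would be central holds: the transition state is central.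

The energies remain, and they follow one convention: what follows is electronic energy at ωB97M-V/def2-TZVP on geometries from B3LYP-D3(BJ)/def2-SVP in the gas phase wherever nothing else is named, with each barrier counted from the minimum at the reactant end of the path. Between the two minima the calculation gives a -7.1 kcal/mol reaction energy in electronic energy between the minima at the two ends of the path at ωB97M-V/def2-TZVP//B3LYP-D3(BJ)/def2-SVP in the gas phase. At this level the reaction is more downhill than the forecaster expected. The climb to the saddle point is a barrier in electronic energy above the minimum at the reactant end of the path at ωB97M-V/def2-TZVP//B3LYP-D3(BJ)/def2-SVP in the gas phase that comes to 83.4 kcal/mol. Against that value, the blind forecast of 58.0 kcal/mol for the barrier in electronic energy above the minimum at the reactant end of the path at ωB97M-V/def2-TZVP//B3LYP-D3(BJ)/def2-SVP in the gas phase came out 25.4 kcal/mol too low.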